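On seeing the structures, the forecaster pictured the amidine-type carbon shifting from oxygen to nitrogen in one motion. The forecaster reasoned that the opening of the three-membered ring would feed this shift. The drawn reaction is `[H]/N=[C:4](/N)[O:8][C@H:7]1C[N:9]1N>>[H]/N=[C:4](/N)[N:9](N)C[CH:7]=[O:8]`. What can be read off it without any number? In the reactant `[H]/N=[C:4](/N)[O:8][C@H:7]1C[N:9]1N` the atom C4 carries an imine nitrogen, an amino group and O8. O8 is bonded to C7, and C7 sits in a three-membered ring with a methylene carbon and N9. N9 carries an amino group of its own. In the product `[H]/N=[C:4](/N)[N:9](N)C[CH:7]=[O:8]` the ring is gone. N9-C7 breaks, C4-O8 breaks, N9-C4 forms, and C7-O8 rises to a double bond, so that C7 is an aldehyde carbon. The four atoms C4, O8, C7 and N9 make up the ring of reacting atoms at the saddle point.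

How high would the barrier be? The forecaster reasoned that opening the small ring and making a carbonyl group should put the product below the reactant. It thought that a four-centre arrangement with two bonds to break in one motion would keep the cost up. The forecaster argued that the amino group on N9 would make that nitrogen a readier attacker, and that the two nitrogen substituents on C4 would steady the positive charge growing there. From these opposing considerations it reasoned toward its figure for the barrier.

How stretched would the two breaking bonds be? The forecaster expected C4-O8 to be appreciably stretched though not severed. It expected N9-C7 to be elongated too, by a greater amount. The forecaster judged that breaking and forming would be roughly in balance, so it guessed a central transition state.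

What has to be known before these guesses can be weighed? The geometry of the saddle point comes up before anything else. The calculation gives lengths of 1.50 Å for N9-C7 and 1.87 Å for C4-O8 and 1.81 Å for N9-C4 at the transition state. Lengths alone do not say how much bonding remains, and a convention is needed for that: the bond orders are of Wiberg's kind, in the IAO basis and the charges are IAO charges, at B3LYP-D3(BJ)/def2-SVP on the data set's geometries. On that footing the calculation gives N9-C7 with a bond order of 0.83 at the transition state, C4-O8 with a bond order of 0.41 and N9-C4 with a bond order of 0.51. The carbon-oxygen bond that becomes the carbonyl group appears as C7-O8 with a bond order of 1.14. On how far each bond has come: N9-C7 has made 14% of its change in bond order, and C4-O8 has made 60% of its change in bond order. For the new bond, N9-C4 has made 48% of its change in bond order. Setting the ring bond against the other two: at the transition state, C4-O8 is further along than N9-C7, and N9-C4 is further along than N9-C7 at the transition state. Across all of them, on average the three forming and breaking bonds stand at 40% of their change in bond order at the transition state. Where does the charge sit? The calculation puts a charge of 0.40 e on C4 and a charge of -0.57 e on O8.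

Now the energies, and with them a convention: what follows is electronic energy at B3LYP-D3/TZVP in the gas phase wherever nothing else is named, with each barrier counted from the reactant as the data set optimised it on its own. The RGD1 data set reports no path followed from this saddle point at a DFT level; it assigned the saddle point to this reaction with a trained classifier; the energies, at B3LYP-D3/TZVP, are the set's own, and the bond orders and charges are ours, at B3LYP-D3(BJ)/def2-SVP on the set's geometries. The data set lists this step in the opposite direction: the side told here as the reactant is the one that it lists as the product, and the barrier told here is counted from the data set's own energies of the saddle point and of that side. The calculation gives a 44.4 kcal/mol barrier in electronic energy at B3LYP-D3/TZVP in the gas phase (above the reactant as the data set optimised it on its own). Between the two sides it gives a -24.5 kcal/mol reaction energy in electronic energy at B3LYP-D3/TZVP in the gas phase (between the molecules of the two sides, each as the data set optimised it on its own). The way back has a 68.9 kcal/mol reverse barrier in electronic energy at B3LYP-D3/TZVP in the gas phase (above the product as the data set optimised it on its own).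

What became of each item? On the barrier: the blind forecast of 38.0 kcal/mol for the barrier in electronic energy at B3LYP-D3/TZVP in the gas phase (above the reactant as the data set optimised it on its own) came out 6.4 kcal/mol too low. On the ring bond: the blind forecast of 1.95 Å for N9-C7 at the transition state came out 0.45 Å too long. On the carbon-oxygen bond at C4: the forecast of 1.85 Å for C4-O8 came out 0.02 Å too short, which counts as a hit. On the look of the saddle point: the blind forecast that the transition state would be central holds: this is a central transition state.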